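Which bonds have to change, and between which labelled atoms, when the step `C[C@@:3]1(Oc2ccccc2)[CH:7]=[CH:4][C:6]1=O>>C/[C:3](Oc1ccccc1)=[CH:7]\[CH:4]=[C:6]=O` is read from left to right?

The step drawn here, read from left to right, is an electrocyclic ring opening of a cyclobutenone to a vinylketene.

The bond to be broken is C6-C3, the ring bond between the carbonyl carbon and the quaternary carbon, and no pair of atoms that is unbonded on the left is bonded on the right. The reactant, `C[C@@:3]1(Oc2ccccc2)[CH:7]=[CH:4][C:6]1=O`, is a four-membered ring of C3, C7, C4 and C6, with a ketone at C6 and a double bond between C7 and C4. C3 is a stereocentre and carries a methyl group and a phenoxy group, attached through its oxygen. The product, `C/[C:3](=[CH:7]\[CH:4]=[C:6]=O)Oc1ccccc1`, is an open chain of the four ring carbons in the order C3, C7, C4, C6. C4-C7 drops to a single bond. C7-C3 rises to a double bond, and C6-C4 rises to a double bond as well. C6 carries two double bonds, one to C4 and one to the oxygen: the chain ends in a ketene group. The stereocentre at C3 is gone, and on the new double bond, as drawn, the methyl group stands on the side of C4 and the phenoxy group on the other side.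

Energies, geometries and harmonic frequencies alike come from B3LYP-D3(BJ)/def2-SVP, gas phase; for both reaction energies the reactant side's energy is taken off the product side's: a difference between the reactant and the product, each at its lowest located minimum; throughout this class one molecule becomes another. The correction of this step is -1.2 kcal/mol: its reaction energy is -6.9 kcal/mol in electronic energy and -8.1 kcal/mol with zero-point energy. With the count of molecules unchanged no vibration is won from free motion or lost to it; each vibration holds zero-point energy even at absolute zero, and the correction comes from how stiff the vibrations are on either side. For the 14,077 computed steps of whatever class in which one molecule becomes another, the largest with 26 non-hydrogen atoms, the median of the corrections is 0.0 kcal/mol and four in five fall between -0.9 kcal/mol and +1.8 kcal/mol; without a class to go by, the estimate is the electronic reaction energy itself, give or take 1.8 kcal/mol. In this one class 919 steps are counted: median correction -1.0 kcal/mol, four fifths of them between -1.3 kcal/mol and -0.6 kcal/mol; this step lies inside that range. On a further step of the class the estimate of the reaction energy with zero-point energy is its electronic reaction energy less 1.0 kcal/mol, give or take 0.4 kcal/mol, that range's farthest reach from its median; such a margin covers the correction alone and says nothing of how accurate either reaction energy is. On this step the coarser rule adds nothing: -6.9 kcal/mol against -8.1 kcal/mol computed, 1.2 kcal/mol apart, inside the coarser rule's margin of 1.8 kcal/mol. By the class's median, -6.9 kcal/mol less 1.0 kcal/mol, the estimate for this step is -7.9 kcal/mol: a gap of 0.2 kcal/mol to the computed -8.1 kcal/mol, inside the class's margin of 0.4 kcal/mol; on this step the class's rule is the closer of the two.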